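In `O=c1o[cH:5][cH:1][cH:4][c:6]1C(F)(F)F` the six-membered ring holds C6, which carries the trifluoromethyl group and stands next to the carbonyl carbon. C5 carries a hydrogen and stands next to the ring oxygen, and C1 and C4 lie between these two atoms. In `FC(F)[C:3]#[CH:2]` the alkyne carbon C3 carries the difluoromethyl group, and C2 carries a hydrogen. The step as drawn is `O=c1o[cH:5][cH:1][cH:4][c:6]1C(F)(F)F.FC(F)[C:3]#[CH:2]>>O=C1O[C@H:5]2[CH:1]=[CH:4][C@:6]1(C(F)(F)F)[CH:2]=[C:3]2C(F)F`.

The step drawn here, read from left to right, is a Diels-Alder reaction of a 2-pyrone with an alkyne.

Two bonds form, C6-C2 and C5-C3, and no bond breaks. C4-C1 rises to a double bond, while C6-C4 and C1-C5 drop to single bonds and C2-C3 drops from a triple to a double bond.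

What could be foreseen from these structures alone? The forecaster reasoned that both partners were electron-poor and that their orbitals would match weakly. It thought alkynes less willing partners than alkenes. It expected a barrier above that of a well-matched pair. The forecaster reasoned that the trifluoromethyl group would hold C6 back from C2. It argued that the ring oxygen would make C5 the more reactive end, so C5-C3 should change before C6-C2. The forecaster concluded that both bonds would form in one passage with no intermediate. It expected a central transition state.

Throughout, barriers are counted from the complex of the two partners; unless something else is named they are given in electronic energy, in the gas phase, at B3LYP-D3(BJ)/def2-SVP. Here by bond order is meant the Wiberg bond order in the IAO basis, by charge the IAO charge.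

How do the reacting atoms stand at the start of the stretch? The atoms to watch are C6 and C2 on one side, C5 and C3 on the other. 1% into the stretch of the path in which the bonds change, the electronic energy at B3LYP-D3(BJ)/def2-SVP in the gas phase stands at 12.7 kcal/mol above the complex of the two partners; C6-C2 is 2.64 Å long (bond order 0.05), C5-C3 is 2.65 Å long (0.05).

Where on the way does the transition state lie? The transition state lies at 42% of the stretch of the path in which the bonds change. The blind forecast that the transition state would be central does not hold: the two forming bonds have made 33% of their change in bond order at the transition state, on average: by that measure (under 40% early, over 60% late) it is early; where it lies on the way, in per cent of the stretch, is another measure.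

How high is the pass? The climb comes out as a barrier in electronic energy above the complex of the two partners at ωB97M-V/def2-TZVP//B3LYP-D3(BJ)/def2-SVP in the gas phase that comes to 25.2 kcal/mol. Beside it stands a barrier in electronic energy above the complex of the two partners at B3LYP-D3(BJ)/def2-SVP in the gas phase that comes to 23.0 kcal/mol. The blind forecast of 27.0 kcal/mol for the barrier in electronic energy above the complex of the two partners at B3LYP-D3(BJ)/def2-SVP in the gas phase lies 4.0 kcal/mol over the calculated value.

Do the two new bonds change together or one after the other? C5-C3 and C6-C2 are about equally far along at the transition state. C5-C3 is half changed at 51% of the stretch of the path in which the bonds change, and C6-C2 is half changed at 55% of that stretch. Concerning the sequence, the blind forecast that C5-C3 would change before C6-C2 along the path stays open: the calculation does not settle it.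

What of the shape of the path? The forecast that the path would run in one stage holds: the path has a single stage.

The bonds to read once more are C6-C2 and C5-C3. 76% into the stretch of the path in which the bonds change, the electronic energy at B3LYP-D3(BJ)/def2-SVP in the gas phase stands at 1.7 kcal/mol above the complex of the two partners; C6-C2 is 1.95 Å long (bond order 0.74), C5-C3 is 1.75 Å long (0.82).

At 76% of that stretch the path is not yet at its end: the energy there lies 36.1 kcal/mol above the minimum at the product end of the path. The calculation finds a reaction energy in electronic energy between the minima at the two ends of the path at B3LYP-D3(BJ)/def2-SVP in the gas phase that comes to -34.4 kcal/mol.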